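Student: In `C[O:1][CH2:3][O:4][CH2:6]N>>[O:4]=[CH2:3].C[O:1][CH2:6]N`, which bond goes where, and how high is the climb?

Let us start with what the drawing shows. The reactant `C[O:1][CH2:3][O:4][CH2:6]N` is a chain. A methyl group sits on O1. O1 is joined to the methylene carbon C3, C3 to O4, and O4 to the methylene carbon C6. C6 carries the amino group. The products are `[CH2:3]=[O:4]` and `C[O:1][CH2:6]N`. To get there, C6-O4 breaks, C3-O1 breaks, and C6-O1 forms. C3-O4 rises to a double bond. The atoms O1, C3, O4 and C6 close a ring of four atoms at the transition state.

What would one expect from the structures alone? A forecaster reasoned that the amino nitrogen on C6 would decide the matter. It reasoned that stretching the bond from C6 to O4 would put positive character on C6, and that the nitrogen lone pair would spread this out. The forecaster therefore expected C6-O4 to give way before C3-O1, and it thought that C3-O1 would yield only as the carbonyl group on C3 develops. The forecaster thought that the charged arrangement could not settle as an intermediate in the gas phase. The path should thus pass a single transition state but run in two stages: cleavage, then capture of C6 by O1 with release of the aldehyde. The transition state was expected to be central, where the separation of charge would be greatest. For the barrier the forecaster argued that breaking a carbon-oxygen bond with only partial compensation should cost a good deal, and that the nitrogen should soften the cost.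

Now we walk along the computed path. Two conventions come before anything else. For the energies, barriers are counted from the minimum at the reactant end of the path; unless something else is named they are given in electronic energy, in the gas phase, at B3LYP-D3(BJ)/def2-SVP. For the bonds, charges are IAO charges and bond orders are Wiberg bond orders in the IAO basis.

Look at the three bonds of the four-atom ring at the reactant end of the stretch. 1% into the stretch of the path in which the bonds change, the electronic energy at B3LYP-D3(BJ)/def2-SVP in the gas phase stands at 13.0 kcal/mol above the minimum at the reactant end of the path; C6-O1 is 2.60 Å long (bond order 0.02), C6-O4 is 1.65 Å long (0.78), C3-O1 is 1.41 Å long (0.95).

The next thing to watch is the distance of C6 from each of its two oxygen neighbours, midway through. 50% into that stretch the energy stands at 52.0 kcal/mol; C6-O1 is 2.28 Å long (bond order 0.25), C6-O4 is 2.54 Å long (0.06), C3-O1 is 1.57 Å long (0.69).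

Where on this stretch is the top? The transition state lies at 38% of the stretch of the path in which the bonds change. On its position, then: the blind forecast that the transition state would be central does not hold: judged by how far the bond changes have come, the transition state is early.

Do the two breaking bonds go one after the other? The forecast that C6-O4 would change before C3-O1 along the path holds: along the path C3-O1 lags behind C6-O4. For the new bond the calculation adds that along the path C6-O1 lags behind C6-O4.

How many stages does that make? The blind forecast that the path would run in two stages does not hold: the path has a single stage.

That leaves the height you asked about. The path itself has a barrier in electronic energy above the minimum at the reactant end of the path at B3LYP-D3(BJ)/def2-SVP in the gas phase that comes to 55.6 kcal/mol. A single-point energy on the same geometries yields a barrier in electronic energy above the minimum at the reactant end of the path at ωB97M-V/def2-TZVP//B3LYP-D3(BJ)/def2-SVP in the gas phase that comes to 58.1 kcal/mol. As to the height, the blind forecast of 38.0 kcal/mol for the barrier in electronic energy above the minimum at the reactant end of the path at B3LYP-D3(BJ)/def2-SVP in the gas phase was 17.6 kcal/mol too low.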